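How high is the barrier for `c1cc([N+](=O)[O-])ccc1C[N:4](Cc1ccccc1)C[C@H]1OC(N(CC1)C)=O.C([CH2:3][Br:6])=C>>C=C[CH2:3][N@+:4](Cc1ccccc1)(Cc1ccc([N+](=O)[O-])cc1)C[C@@H]1CCN(C)C(=O)O1.[Br-:6]`, and how long are N4-C3 and C3-Br6 in the transition state?

On seeing the structures, the forecaster reasoned that the lone pair on N4 would attack C3 from behind the C3-Br6 bond and expel bromide. What happens here is a halide displacement at carbon by a tertiary amine. In the substrate N4 bears a benzyl group, a para-nitrobenzyl group and a methylene that joins it to the cyclic carbamate. C3 is the methylene carbon of the allyl bromide, next to its vinyl group. N4-C3 forms and C3-Br6 breaks. In the drawn product N4 is bonded to four carbons and bears a positive charge, and bromide stands apart.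

The forecaster reasoned that two neutral molecules would become an ion pair, so the transition state should be late and strongly polarised. It expected C3-Br6 to be stretched well beyond its normal length at that point. The forecaster thought the forming N4-C3 bond should stay longer than the final bond. It argued that the groups around N4 would keep that bond from shortening further.

For the barrier, bromide should be a good leaving group, and the vinyl group next to C3 should help through overlap of its pi system. The forecaster reasoned that the large amine could stabilise the separating charge. It judged that the three substituents on N4 would hinder approach to C3. The nitrobenzyl group and the carbamate oxygen should slightly reduce the nucleophilicity of N4. The forecaster assumed that joining two molecules into one would add an entropy penalty on top of the electronic barrier.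

OrbMol v2 (a neural network potential) produced the geometries and energies. In this answer, energies are gas-phase free energy (low modes treated after Grimme, 298 K, 1 atm), counted from the separate molecules, except where stated. The calculation yields a barrier of 42.2 kcal/mol for the step as drawn. The blind forecast of 27.0 kcal/mol for the barrier was 15.2 kcal/mol too low. The barrier rests on one initial conformer.

Now the geometry. GFN2-xTB gave the Wiberg bond orders and the charges. The calculation places the three reacting atoms with N4-C3-Br6 at 158° in the transition structure. Turning to C3-Br6, the computed structure has a C3-Br6 bond order of 0.41 in the transition state. The optimised structures have C3-Br6 measuring 1.96 Å at the path's start and a C3-Br6 distance of 2.63 Å at the saddle. The guess of 2.55 Å for C3-Br6 turned out 0.08 Å too short. The other bond has an N4-C3 bond order of 0.38. The computed geometries give N4-C3 at 1.52 Å at the product end of the path and an N4-C3 distance of 1.97 Å at the saddle point. The forecast of 2.05 Å for N4-C3 proved 0.08 Å too long. The potential stands in for ωB97M-V in def2-TZVPD.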